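`C=C[N:5]=[N+:1]=[N-:3].c1coc([C:7]#[CH:2])n1>>C=C[n:5]1[n:1][n:3][c:7](-c2ncco2)[cH:2]1`

`CC[N:5]=[N+:1]=[N-:3].c1coc([C:7]#[CH:2])n1>>CC[n:5]1[n:1][n:3][c:7](-c2ncco2)[cH:2]1`

Read from left to right, both reactions drawn here are of one class: each is a 1,3-dipolar cycloaddition of an azide to an alkyne.

The single change between the two structures is the group on N5: the vinyl member carries a vinyl group there, two carbons joined by a double bond, and the ethyl member carries an ethyl group, two carbons joined by a single bond. N5 gains a bond in the reaction, and the changed group stands directly on this reacting atom. One molecule in each member is an organic azide, a chain of three nitrogens with N5 bearing the group, N1 in the middle with a formal positive charge and N3 at the end with a formal negative charge. The partner in both is one terminal alkyne: C2 carries a hydrogen, and C7 carries an oxazole ring, a five-membered ring with one oxygen and one nitrogen, joined through the ring carbon between those two atoms. Two bonds form, N5-C2 and N3-C7, and they close a five-membered ring of N5, N1, N3, C7 and C2. No bond is drawn as breaking: N5-N1, N1-N3 and C2-C7 all stand in the new ring. The products are triazoles, with three adjacent ring nitrogens, the oxazole ring on C7, the hydrogen on C2, and the vinyl or ethyl group still on N5.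

Both kinds of energy rest on the geometries computed at B3LYP-D3(BJ)/def2-SVP, and the harmonic frequencies are computed there too; the level B3LYP-D3(BJ)/def2-SVP and the gas phase hold for every barrier here; the two barriers have one kind of zero: the separated molecules; gaps of 1.0 kcal/mol or less are left uncalled; a free energy here means 298.15 K and an ideal gas at 1 atm for every molecule; two freely moving molecules have become one body at the saddle point, which trades translation and rotation for vibration, and the free energy counts this trade where the electronic energy does not.

In electronic energy, the vinyl member has a barrier of 14.4 kcal/mol and the ethyl member one of 13.2 kcal/mol: the two lie 1.2 kcal/mol apart, and the ethyl member has the lower barrier.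

The barriers in free energy are 25.6 kcal/mol for the vinyl member and 25.0 kcal/mol for the ethyl member; with 0.6 kcal/mol between the two, the barriers are too close to call.

From electronic energy to free energy the vinyl member's barrier moves by +11.2 kcal/mol and the ethyl member's by +11.8 kcal/mol; the ethyl member's barrier less the vinyl member's makes a gap of -1.2 kcal/mol before the change and of -0.6 kcal/mol after, a move of 0.6 kcal/mol.

Across 420 counted pairs of 327 reactions in this class, barriers move by 12.5 kcal/mol in the median, gaps by 0.5 kcal/mol, each taken without its sign; in eight of ten pairs the gap moves by 1.0 kcal/mol at most; 226 of the pairs have a gap that is called in electronic energy: in free energy the order is kept in 165 of these, turned round in 3 and too close to call in 58; this pair is among those counted.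

Should a further pair of this class come up, what the gap is in electronic energy serves as the estimate in free energy, and 1.0 kcal/mol is what eight of ten keep within; a barrier by itself moves by 12.5 kcal/mol in the median, at least twice as far as a gap (0.5 kcal/mol); these numbers leave aside how near the harmonic treatment comes to the truth.

With 0.6 kcal/mol, the move of this pair's gap lies within the 1.0 kcal/mol that eight of ten keep; the pair's order, called in electronic energy, comes too close to call in free energy.

How often such an estimate holds was counted on some computed cases of the class; for further cases it may hold less often.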